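Let us put the methoxy member on the board with its atoms labelled: `CO[C:6]1=[C:7](C)[CH2:9][S@:1](=O)[O:4][CH2:2]1`. We have a six-membered ring of S1, O4, C2, C6, C7 and C9. C6 and C7 share the ring's double bond. C7 carries a methyl group, C2 and C9 are ring methylene carbons, and S1 carries an oxygen outside the ring beside the ring oxygen O4. The methoxy group sits on C6. The other member, `COC(=O)[C:6]1=[C:7](C)[CH2:9][S@:1](=O)[O:4][CH2:2]1`, differs in one place: a methoxycarbonyl group stands on C6 in place of the methoxy group. Everything else in the ring is drawn alike.

Now the reaction as drawn: `CO[C:6]1=[C:7](C)[CH2:9][S@:1](=O)[O:4][CH2:2]1>>CO[C:6]([C:7](C)=[CH2:9])=[CH2:2].O=[S:1]=[O:4]`. Two bonds break, C9-S1 and C2-O4, and sulfur dioxide leaves. C6-C2 rises to a double bond, and C9-C7 rises to a double bond. C7-C6 drops to a single bond, and O4-S1 rises to a double bond. What remains of the ring is a diene that still carries the varied group on C6. C6 holds neither breaking bond itself, and its neighbour C2 is one end of C2-O4.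

What would one expect from the structures alone? The forecaster reasoned that C2-O4 would stretch first and that C2 would take on positive character. The forecaster mistakenly supposed that a methoxy oxygen on C6 should then feed its lone pair through C6 into the emptying orbital at C2, but C6 would be the middle carbon of an allyl cation, whose charge cannot spread by conjugation into a group there. The ester group should withdraw electron density from C2, and that should make the positive character harder to bear. The forecaster concluded that the methoxy member would have the lower barrier and that the gap would be clear.

The level is ωB97M-V/def2-TZVP//B3LYP-D3(BJ)/def2-SVP in the gas phase, the energies are given in electronic energy and a barrier is counted from the reactant at its lowest located minimum, unless something else is named. The members are compared by their exo transition states, and the endo ones are left out. On the direction of the effect, the blind forecast that the methoxy member would have the lower barrier does not hold: the barrier in electronic energy above the reactant at its lowest located minimum at ωB97M-V/def2-TZVP//B3LYP-D3(BJ)/def2-SVP in the gas phase for the methoxy member, 25.3 kcal/mol, is higher than that for the methoxycarbonyl member, 24.1 kcal/mol. Turning to the size of the gap, the blind forecast of 3.0 kcal/mol for the gap by which the methoxy member would lie below the other, both barriers taken in electronic energy above the reactant at its lowest located minimum at ωB97M-V/def2-TZVP//B3LYP-D3(BJ)/def2-SVP in the gas phase, came out 4.2 kcal/mol too large. The calculation leaves us with one statement for the board: the barrier in electronic energy above the reactant at its lowest located minimum at ωB97M-V/def2-TZVP//B3LYP-D3(BJ)/def2-SVP in the gas phase of the methoxy member lies 1.2 kcal/mol above that of the methoxycarbonyl member.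

Now we look at each saddle point, bond by bond. Bond orders are Wiberg bond orders in the IAO basis and charges are IAO charges, at B3LYP-D3(BJ)/def2-SVP. The varied group stands on C6, beside C2. The next bond to ask about is C2-O4. C2-O4 at the transition state of the methoxy member, 1.92 Å, is shorter than that bond at the transition state of the methoxycarbonyl member, 1.97 Å. The other bond that breaks is C9-S1, which joins the methylene carbon C9 to sulfur. C9-S1 at the transition state of the methoxycarbonyl member, 2.37 Å, is longer than that bond at the transition state of the methoxy member, 2.26 Å. In the methoxycarbonyl member we can set these two bonds against each other: C9-S1 and C2-O4 are about equally far along at the transition state of the methoxycarbonyl member. Where do the saddle points stand on the path? The transition state is central in both members.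

Where does each member end up? The reaction energy in electronic energy between the separate, relaxed molecules of the two sides at ωB97M-V/def2-TZVP//B3LYP-D3(BJ)/def2-SVP in the gas phase for the methoxycarbonyl member, 10.6 kcal/mol, is higher than that for the methoxy member, 4.7 kcal/mol. A second pair of barriers belongs on the board too: the barrier in electronic energy above the reactant at its lowest located minimum at B3LYP-D3(BJ)/def2-SVP in the gas phase for the methoxycarbonyl member, 18.9 kcal/mol, and that for the methoxy member, 19.6 kcal/mol, are about the same.

Then the atoms. We begin with sulfur: the charge on S1 at the transition state of the methoxycarbonyl member, 1.26 e, is more positive than that at the transition state of the methoxy member, 1.22 e. Two atoms of the breaking bonds come next, C9 and O4. The two members are about the same in the charge on C9 and the charge on O4, all at the transition state. That leaves C2, the atom beside the varied group. The charge on C2 at the transition state of the methoxycarbonyl member, -0.11 e, is more positive than that at the transition state of the methoxy member, -0.18 e.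

Does the charge on C2 at the transition state go along with the barrier in this pair?

In this pair the lower barrier in electronic energy above the reactant at its lowest located minimum at ωB97M-V/def2-TZVP//B3LYP-D3(BJ)/def2-SVP in the gas phase goes with the less negative charge on C2 at the transition state.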